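Let us start with what is drawn on the board. In `CC(=O)[C:4](C)=[N+:3]=[N-:8]` the carbon C4 bears a methyl group and an acetyl group, and it is joined to N3, which in turn is joined to the terminal N8. N3 is drawn with a positive formal charge and N8 with a negative one. In `N#C[C:7]#[C:6]C#N` the two alkyne carbons C7 and C6 each bear a cyano group, so the two ends of this partner are alike as drawn.

Now we put the two molecules side by side. C4-C7 forms and N8-C6 forms, and a ring closes to give `CC(=O)[C@:4]1(C)[N:3]=[N:8][C:6](C#N)=[C:7]1C#N`. The reacting atoms C4, N3, N8, C6 and C7 make a ring of five atoms at the transition state, with the acetyl carbonyl group s-cis to the C4-N3 bond. C7-C6 drops to a double bond and C4-N3 to a single bond on the way to the product.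

So there is one saddle point. How high does it lie, and above what do we count? We fix our convention before we write any energy on the board: unless something else is named, an energy here is an electronic energy at ωB97M-V/def2-TZVP on geometries from B3LYP-D3(BJ)/def2-SVP in the gas phase, and a barrier is counted from the separated molecules.

On that footing we write down a 10.6 kcal/mol barrier in electronic energy above the separated molecules at ωB97M-V/def2-TZVP//B3LYP-D3(BJ)/def2-SVP in the gas phase.

Is there another place to count from? For the same saddle point we note a 15.6 kcal/mol barrier in electronic energy above the complex of the two partners at ωB97M-V/def2-TZVP//B3LYP-D3(BJ)/def2-SVP in the gas phase.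

How far apart do the two zeros lie at the level of the geometries themselves? In the calculation, counted from the complex of the two partners the barrier in electronic energy at B3LYP-D3(BJ)/def2-SVP in the gas phase is 6.1 kcal/mol higher than counted from the separated molecules. One caution: in a basis of this size each partner borrows the other's basis functions once the two are close, which lowers the complex and the transition state by a few kcal/mol against the separated molecules (basis-set superposition).

Next we keep the geometries and change only the level. What does each level give for the same structures? Side by side, keeping the structures of the saddle point and of the minima on both sides as B3LYP-D3(BJ)/def2-SVP gave them, the barrier in electronic energy above the separated molecules in the gas phase is 10.0 kcal/mol at B3LYP-D3(BJ)/def2-SVP, 17.7 kcal/mol at B3LYP/6-31G(d), 12.6 kcal/mol at M06-2X/def2-TZVP and 10.6 kcal/mol at ωB97M-V/def2-TZVP.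

Against the level of the geometries, going from B3LYP-D3(BJ)/def2-SVP to B3LYP/6-31G(d)//B3LYP-D3(BJ)/def2-SVP, in electronic energy in the gas phase, raises the barrier, counted from the separated molecules, by 7.7 kcal/mol.

For the other functional on our list, going from B3LYP-D3(BJ)/def2-SVP to M06-2X/def2-TZVP//B3LYP-D3(BJ)/def2-SVP, in electronic energy in the gas phase, raises the barrier, counted from the separated molecules, by 2.6 kcal/mol.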